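`O=[C:3]=[CH:5]F.CCOC[CH:8]=[O:6]>>CCOC[C@@H:8]1[C@H:5](F)[C:3](=O)[O:6]1`

`O=[C:3]=[CH:5]Br.CCOC[CH:8]=[O:6]>>CCOC[C@@H:8]1[C@H:5](Br)[C:3](=O)[O:6]1`

The pair shown is made of two reactions of a single class: from left to right as drawn, a [2+2] cycloaddition of a ketene with a carbonyl compound to a beta-lactone each time.

The fluoro member has a fluorine atom on C5 where the bromo member has a bromine atom. On the left-hand side of each reaction stand two separate molecules. One is a ketene: C5 carries that halogen and a hydrogen and is double-bonded to C3, and C3 is double-bonded to its own oxygen. The other is an aldehyde: C8 carries a hydrogen and an ethoxymethyl chain and is double-bonded to O6. On the right-hand side stands one molecule, a beta-lactone with a four-membered ring. The ring is made up of C3, C5, C8 and O6, linked in that order. Two bonds form, C5-C8 and C3-O6, and neither has a counterpart on the left-hand side. C5-C3 drops to a single bond. C8-O6 drops to a single bond, and O6 becomes the ring oxygen. The changed group stands directly on an atom whose bonds change, on both sides: on the left-hand side on C5 of the ketene, on the right-hand side on C5 of the ring, where C5 also holds a hydrogen, C3 and C8.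

Only the medium changes; the reaction energies stay electronic and at B3LYP-D3(BJ)/def2-SVP; right-hand side less left-hand side, taken between the separate, relaxed molecules of the two sides: that is either member's reaction energy; the structures of reactants and products were optimised once, in the gas phase, and both media use them; reaction energies are ranked with their signs, the more negative being the lower, and not ranked at 1.0 kcal/mol or less apart.

The reaction energies in the gas phase are -46.0 kcal/mol (the fluoro member) and -36.8 kcal/mol (the bromo member); the two differ by 9.2 kcal/mol, with the fluoro member the lower.

In a conductor-like polarizable continuum model of acetonitrile, -46.4 kcal/mol is computed as the reaction energy of the fluoro member, -37.2 kcal/mol as that of the bromo member: a difference of 9.2 kcal/mol, and the fluoro member lies lower.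

The difference, the bromo member's reaction energy less the fluoro member's, is itself a reaction energy: that of a formal exchange, the bromo member's reaction run forwards and the fluoro member's run backwards.

The fluoro member's reaction energy shifts by -0.4 kcal/mol between the gas phase and the conductor-like model of acetonitrile; the bromo member's shifts by -0.4 kcal/mol; the difference is +9.2 kcal/mol both times: unchanged to the tenth.

The count for this class covers 461 pairs built from 357 reactions: a pair's difference changes by a median of 0.3 kcal/mol, against 0.5 kcal/mol for a reaction energy alone, both as sizes; in eight pairs out of ten the change is 0.8 kcal/mol or less; ranking is possible in the gas phase for 393 pairs: in the conductor-like model of acetonitrile the ranking comes out the same in 383, opposite in none, too close to call in 10; that count includes this pair.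

For a pair of the class that was not counted, the difference in the gas phase serves as the estimate in the conductor-like model of acetonitrile, to within 0.8 kcal/mol eight times out of ten; of the 393 ranked pairs the ranking survives in 383; for a single reaction energy the median shift is 0.5 kcal/mol, above the difference's 0.3 kcal/mol yet under two times that; the counts compare one setting with the other and give no verdict on the continuum model.

In this pair the difference is the same to the tenth at both settings, within the rule's 0.8 kcal/mol; and the fluoro member keeps the lower reaction energy from the gas phase to the conductor-like model of acetonitrile.

How often such an estimate holds was counted on some computed cases of the class; for further cases it may hold less often.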